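In `CC(C)[C:8]([C:5](C)(C)[B:6](C)C)=[O:2]`, C5 carries two methyl groups and a boron atom B6, which bears two methyl groups of its own. C5 is bonded to the carbonyl carbon C8, and C8 also holds the oxygen O2 and an isopropyl group. The step as drawn is `CC(C)[C:8]([C:5](C)(C)[B:6](C)C)=[O:2]>>CC(C)[C:8](=[C:5](C)C)[O:2][B:6](C)C`. The bond B6-O2 forms and B6-C5 breaks. C5-C8 rises to a double bond, and C8-O2 drops to a single bond. The step drawn here, read from left to right, is a 1,3-shift of boron from carbon to oxygen in an alpha-boryl ketone.

What should one expect from these structures? The forecaster reasoned that boron would have an empty p orbital and that the carbonyl oxygen would offer a lone pair. The forecaster expected O2 to lean toward B6 so that B6-O2 would change before B6-C5. Both changes were expected in one event with a single transition state and no intermediate, so the path should run in one stage. The forecaster reasoned that a boron-oxygen bond would be much stronger than a boron-carbon bond and that the step should be strongly exothermic. The transition state should then resemble the reactant and should be early. The forecaster guessed a figure for the barrier from the same reasoning.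

Now the calculation. The setting, unless another is named: electronic energy, B3LYP-D3(BJ)/def2-SVP, the gas phase, with a barrier measured from the minimum at the reactant end of the path. Bond orders are Wiberg bond orders in the IAO basis.

Where on the path does the transition state lie? The transition state comes at 44% of the stretch of the path in which the bonds change. In the calculation, the bonds to watch there are those of B6, and 44% of the way along the stretch of the path in which the bonds change, the electronic energy at B3LYP-D3(BJ)/def2-SVP in the gas phase lies 8.7 kcal/mol above the minimum at the reactant end of the path; B6-O2 measures 1.55 Å (bond order 0.72), B6-C5 measures 1.94 Å (0.49).

How high is the climb? The computed climb is a 7.4 kcal/mol barrier above the minimum at the reactant end of the path, in electronic energy at ωB97M-V/def2-TZVP//B3LYP-D3(BJ)/def2-SVP in the gas phase. The path itself comes with an 8.7 kcal/mol barrier above the minimum at the reactant end of the path, in electronic energy at B3LYP-D3(BJ)/def2-SVP in the gas phase. The blind forecast of 14.0 kcal/mol for the barrier in electronic energy above the minimum at the reactant end of the path at B3LYP-D3(BJ)/def2-SVP in the gas phase turned out 5.3 kcal/mol too high.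

How far have the two changing bonds come at the transition state? The blind forecast that the transition state would be early does not hold: the two forming and breaking bonds have made 53% of their change in bond order at the transition state, on average: by that measure (under 40% early, over 60% late) it is central; where it lies on the way, in per cent of the stretch, is another measure.

Do B6-O2 and B6-C5 change together or one after the other? The blind forecast that B6-O2 would change before B6-C5 along the path stays open: the calculation does not settle it.

What of the path as a whole? The forecast that the path would run in one stage holds: the path runs in one stage.

B6 is again the atom to look at, with its bonds to O2 and C5: 98% of the way along the stretch of the path in which the bonds change, the electronic energy at B3LYP-D3(BJ)/def2-SVP in the gas phase lies 10.6 kcal/mol below the minimum at the reactant end of the path; B6-O2 measures 1.39 Å (bond order 1.10), B6-C5 measures 2.84 Å (0.03).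

From the point at 98% of that stretch the energy has 14.4 kcal/mol yet to fall to the minimum at the product end of the path. The calculation gives a reaction energy that comes to -25.0 kcal/mol between the minima at the two ends of the path, in electronic energy at B3LYP-D3(BJ)/def2-SVP in the gas phase.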